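`CC(=O)OC[C:3]1=[CH:7][C@H:6](C)[S:5](=O)(=O)[CH2:8]1`

I read the groups first. C3 carries a methylene that leads through oxygen to an acetate ester. C6 carries a methyl group and one hydrogen, and it is a stereocentre as drawn. C7 stands between C3 and C6 and carries one hydrogen. C8 is a bare methylene. S5 stands between C6 and C8 and carries two oxygens. I write the whole step down before I go on: `CC(=O)OC[C:3]1=[CH:7][C@H:6](C)[S:5](=O)(=O)[CH2:8]1>>CC(=O)OC[C:3](/[CH:7]=[CH:6]\C)=[CH2:8].O=[S:5]=O`. The ring as drawn has five members. It holds one carbon-carbon double bond, and that bond joins C3 and C7. On the right I see an open chain and a small molecule of sulfur with its two oxygens. The carbons C8, C3, C7 and C6 stay joined in that sequence. The methyl group stays on C6. The ester chain stays on C3. C8 ends as a terminal methylene, and the internal double bond is drawn with a defined geometry.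

As drawn, from left to right, this step is a cheletropic loss of sulfur dioxide from a 3-sulfolene to a diene.

Now the bookkeeping. C6-S5 breaks. C8-S5 breaks. That makes two bonds that break, and both end at S5. C6-C7 rises to a double bond. C3-C8 rises to a double bond. C7-C3 drops to a single bond. Sulfur leaves with both of its oxygens.

What should happen first? I compare the two carbons on sulfur. C6 is a secondary carbon with its methyl group. C8 is an unsubstituted methylene.

The forecaster reasoned that the methyl group should stabilise the allylic character developing at C6. It thought that the bond from C8 to sulfur would be the stronger of the two. The forecaster concluded that C6-S5 should lengthen ahead of C8-S5. The forecaster pictured one transition state with no intermediate and no distinct second phase. The path would then run in one stage. At that transition state both carbon-sulfur bonds should be stretched and still unbroken. The diene should be only partly formed there. The forecaster judged that position central. For the height, the forecaster reasoned from computed barriers of the parent system. It expected the methyl group to lower the barrier slightly.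

I leave the structures now and walk the path. I need two conventions for that. The level is B3LYP-D3(BJ)/def2-SVP in the gas phase and the energies are given in electronic energy, unless something else is named; a barrier is counted from the minimum at the reactant end of the path. The bond orders are of Wiberg's kind, in the IAO basis and the charges are IAO charges.

My first question: where is the saddle? The transition state lies at 47% of the stretch of the path in which the bonds change. Next I look at what still holds the sulfur to the two carbons there. 47% into the stretch of the path in which the bonds change, the electronic energy at B3LYP-D3(BJ)/def2-SVP in the gas phase stands at 20.0 kcal/mol above the minimum at the reactant end of the path; C6-S5 is 2.39 Å long (bond order 0.30), C8-S5 is 2.29 Å long (0.36).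

What does the climb cost? The climb comes out as a barrier in electronic energy above the minimum at the reactant end of the path at B3LYP-D3(BJ)/def2-SVP in the gas phase that comes to 20.0 kcal/mol. Beside it stands a barrier in electronic energy above the minimum at the reactant end of the path at ωB97M-V/def2-TZVP//B3LYP-D3(BJ)/def2-SVP in the gas phase that comes to 36.0 kcal/mol. On the height: the blind forecast of 32.0 kcal/mol for the barrier in electronic energy above the minimum at the reactant end of the path at B3LYP-D3(BJ)/def2-SVP in the gas phase was 12.0 kcal/mol too high.

And the place of the saddle? The blind forecast that the transition state would be central holds: judged by how far the bond changes have come, the transition state is central.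

Do the two carbon-sulfur bonds change together or one after the other? I take them one at a time. C6-S5 reaches half of its change at 41% of the stretch of the path in which the bonds change. C8-S5 reaches half of its change at 46% of that stretch. The blind forecast that C6-S5 would change before C8-S5 along the path has the numbers leaning for it: they put C6-S5 ahead, though not by enough on every measure for a firm call. For the overall course, the forecast that the path would run in one stage holds: along the path the bonds change in one stage.

The saddle is behind me now. I go on to the other side, with the same two bonds to look at. What is left of them? 97% into the stretch of the path in which the bonds change, the electronic energy at B3LYP-D3(BJ)/def2-SVP in the gas phase stands at 7.8 kcal/mol above the minimum at the reactant end of the path; C6-S5 is 2.90 Å long (bond order 0.04), C8-S5 is 2.82 Å long (0.06). The point at 97% of that stretch is not the path's end: its energy stands 7.0 kcal/mol above the minimum at the product end of the path. The calculation gives a reaction energy in electronic energy between the minima at the two ends of the path at B3LYP-D3(BJ)/def2-SVP in the gas phase that comes to 0.8 kcal/mol. The def2-SVP basis is too small for the bonds of oxidised sulfur. B3LYP-D3(BJ)/def2-SVP puts this step's reaction energy too low: on the same geometries ωB97M-V/def2-TZVP gives +14.2 kcal/mol.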